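The step `CC(=O)O[C:8]1=[CH:4][CH2:5][C:1](=O)[O:6][CH2:9]1>>CC(=O)O[C:8]([CH:4]=[CH2:5])=[CH2:9].O=[C:1]=[O:6]` has an acetoxy group on C8, the ring carbon next to C9, and a carbonyl oxygen on C1. The step drawn here, read from left to right, is a retro-hetero-Diels-Alder loss of carbon dioxide from a 3,6-dihydro-2-pyranone to a diene. The reactant `CC(=O)O[C:8]1=[CH:4][CH2:5][C:1](=O)[O:6][CH2:9]1` is a six-membered ring of five carbons and one oxygen, a cyclic ester. Within it the ester carbon C1 is bonded to the ring oxygen O6 and to the methylene carbon C5, and O6 is bonded in turn to the methylene carbon C9. C8 is doubly bonded to C4, which bears one hydrogen. On the product side stand two molecules: the open-chain diene `[CH2:5]=[CH:4][C:8](=[CH2:9])OC(C)=O`, whose chain is C9, C8, C4, C5, and carbon dioxide `O=[C:1]=[O:6]`, made up of C1, O6 and the carbonyl oxygen of the ester. Two bonds break, C5-C1 and C9-O6. C5-C4 rises to a double bond, C8-C9 rises to a double bond, and C4-C8 drops to a single bond. O6-C1 rises to a double bond, and C1 then carries two carbon-oxygen double bonds. In the diene, C5 and C9 are the two terminal methylene carbons, and C4 and C8 the two inner ones. The two levels differ in how the energy is computed, not in the structures: the geometries are those of B3LYP-D3(BJ)/def2-SVP; by reaction energy is meant the difference between the separate, relaxed molecules of the two sides; all energies are electronic energies in the gas phase. From B3LYP-D3(BJ)/def2-SVP to B3LYP-D3(BJ)/def2-TZVP this step's reaction energy goes from 1.2 kcal/mol to -4.4 kcal/mol, a shift of -5.6 kcal/mol; so the reaction energy changes sign with the level. In this class, with 492 steps counted, the shift has its median at -6.4 kcal/mol; -7.1 kcal/mol to -5.9 kcal/mol holds eight of ten; this step is among those counted and lies over that span. On a further step of the class, take 6.4 kcal/mol off the value at B3LYP-D3(BJ)/def2-SVP, and the result estimates that step's reaction energy at B3LYP-D3(BJ)/def2-TZVP; 0.7 kcal/mol is the margin (how far that span reaches from its median); such a margin covers the move from one level to the other and says nothing of the error left at the second. Applied to this step, the rule turns 1.2 kcal/mol into -5.2 kcal/mol (less 6.4 kcal/mol), against -4.4 kcal/mol at B3LYP-D3(BJ)/def2-TZVP, 0.8 kcal/mol away, outside the margin.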